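A forecaster of this step saw the structures and the bonds that change, and it saw no number of the calculation. The reaction as drawn is `[cH:5]1[c:6](nc(n[c:4]1-c1c(cccc1)C#N)N)N1CCN(C)CC1.[CH3:1]>>c1cc(C#N)c(cc1)[C:4]1N=C(N)N=[C:6]([C@H:5]1[CH3:1])N1CCN(C)CC1`. The step is an addition of a small carbon radical to a ring carbon of a six-membered aromatic ring. In the substrate, C5 is the ring carbon that bears hydrogen, C4 carries the cyanophenyl group and C6 carries the nitrogen of the piperazine ring. The methyl radical brings C1. Between the drawn structures C5-C1 forms, and C5-C4 and C6-C5 each drop to a single bond. In the product C4 carries the unpaired electron as drawn.

The forecaster pictured the radical attacking C5 and C5 puckering toward a tetrahedral centre. It reasoned that the unpaired electron would spread over the other ring atoms. The forecaster argued that the new sigma bond should pay for what the ring would give up, and that the transition state should be early. The forecaster judged that a methyl radical adding to plain benzene would be the reference for the barrier. It thought that the amino group and the piperazinyl nitrogen would do little to help a nearly neutral radical. It reasoned that the ring nitrogens and the cyanophenyl group would lower the acceptor orbitals. It expected delocalization from C4 into the aryl ring to help, but the ortho cyano group should keep that ring twisted and limit the overlap. The forecaster assumed that attack perpendicular to the ring would meet little hindrance from the two flanking groups. It concluded that these effects should nearly cancel and leave the barrier close to the benzene reference. The forecaster reasoned that an early transition state should keep the forming C5-C1 bond long.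

The zero is the separate molecules, in gas-phase electronic energy. Energies and coordinates rest on a neural network potential named OrbMol v2. The calculated step has a barrier of 6.2 kcal/mol. The blind forecast of 9.0 kcal/mol for the barrier turned out 2.8 kcal/mol too high. For the step as a whole there is a reaction energy of -26.4 kcal/mol between the separate, relaxed molecules of the two sides. The path was traced from a single initial conformer.

The geometry comes next, with the two ring bonds at C5. One of them shows C5-C4 at 1.38 Å at the path's start, C5-C4 measuring 1.40 Å in the transition state and C5-C4 measuring 1.51 Å at the path's end. The other shows C6-C5 measuring 1.41 Å at the reactant end of the path, C6-C5 measuring 1.44 Å in the transition structure and C6-C5 measuring 1.51 Å at the end of the path. The bond between the methyl carbon and C5 completes the geometry, with C5-C1 measuring 1.54 Å at the end of the path and C5-C1 measuring 2.25 Å at the saddle point. The forecast of 2.28 Å for C5-C1 lay 0.03 Å too long. The potential mimics ωB97M-V with def2-TZVPD. A correction fitted to DFT on similar steps raised the energy of the separated reactants by four tenths of a kcal/mol.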